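Look at the two structures with me, and start where the forecaster started. The forecaster thought of a carbon walking from nitrogen to carbon. Here is the reactant, `[H]/N=[C:9](/C)[N:8](N)[C:1](/C=N/[H])=[CH2:6]`, and here is the product, `[H]/N=[C:9](/C)[CH2:6][C:1](/C=N/[H])=[N:8]/N`.

What can you read off the drawings alone? C9 carries an imine nitrogen and a methyl group, and in the reactant it hangs on N8. N8 also bears an amino group and is joined to C1. C1 holds a methylene end, C6, by a double bond, and an imine side chain. In the product C9 sits on C6. So N8-C9 breaks and C9-C6 forms. In the same step N8-C1 rises to a double bond, and C1-C6 drops to a single bond. Which atoms take part? C6, C1, N8 and C9, and they make a ring of four atoms at the transition state.

Now the forecast, made from nothing but these drawings. The forecaster reasoned that C9 should be an electrophilic carbon, since it carries the imine nitrogen. It reasoned that the lone pair of N8 would push toward C1 and so would make C6 the nucleophilic end. The forecaster pictured the step as a handing over of an electrophilic carbon within one molecule, and it expected the polarised arrangement to ease the climb. Against that, the forecaster judged that a migration across four centres should suffer from poor overlap, so the climb was expected to stay demanding all the same. What of the two partial bonds? The forecaster expected both to be stretched at the top of the path, and it thought that the new carbon-carbon contact would be the more stretched of the two. Where would the top lie? The forecaster argued that a product of lower energy would pull the transition state one way, and that the awkward four-centre arrangement would pull it the other. It guessed a central transition state.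

So much for reasoning from the drawings. You now want the geometry of the saddle point, which has a single imaginary frequency of 572i cm-1. Take the new bond to begin with. The optimised structure shows a C9-C6 distance of 1.98 Å at the transition state, on its way to a C9-C6 distance of 1.53 Å at the product end of the path. On this contact, the blind forecast of 2.10 Å for C9-C6 at the transition state came out 0.12 Å too long, which counts as a hit.

And the bond that has to go? It starts from an N8-C9 distance of 1.42 Å at the reactant end of the path and the saddle point has an N8-C9 distance of 1.57 Å at the transition state. The forecast of 1.95 Å for N8-C9 came out 0.38 Å too long.

Which of the two stretches carries the motion over the top? In the calculation C9-C6 makes up 84% of the stretching of the two forming and breaking bonds in the imaginary mode, and N8-C9 makes up 16% of the stretching of the two forming and breaking bonds in the imaginary mode.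

How far have the bonds themselves come? You need a convention before you can ask that: the bond orders are of Wiberg's kind, in the IAO basis and the charges are IAO charges, at B3LYP-D3(BJ)/def2-SVP. With it, the saddle point shows a C9-C6 bond order of 0.52 at the transition state and an N8-C9 bond order of 0.74. Counted as progress, C9-C6 has covered 53% of the way to its product bond order, while N8-C9 has covered 31% of the way to its product bond order. The two bonds that only change their order stand at an N8-C1 bond order of 1.49 and a C1-C6 bond order of 1.14. For the pair that forms and breaks, the two forming and breaking bonds have made 42% of their change in bond order on average. As to where the top of the path lies, the blind forecast that the transition state would be central holds: the transition state is central.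

One word on the course of the path: the path runs in one stage.

That leaves the energies, and again a convention comes in front of them: barriers are counted from the minimum at the reactant end of the path; unless something else is named they are given in electronic energy, in the gas phase, at ωB97M-V/def2-TZVP//B3LYP-D3(BJ)/def2-SVP. What does the step give back? The computed ends of the path are separated by a -7.5 kcal/mol reaction energy in electronic energy between the minima at the two ends of the path at ωB97M-V/def2-TZVP//B3LYP-D3(BJ)/def2-SVP in the gas phase. How high is the climb? You can ask three functionals. On its own geometries the optimisation level has a barrier of 54.9 kcal/mol in electronic energy above the minimum at the reactant end of the path at B3LYP-D3(BJ)/def2-SVP in the gas phase. A second functional yields a barrier of 57.6 kcal/mol in electronic energy above the minimum at the reactant end of the path at M06-2X/def2-TZVP//B3LYP-D3(BJ)/def2-SVP in the gas phase. The third functional has a barrier of 57.1 kcal/mol in electronic energy above the minimum at the reactant end of the path at ωB97M-V/def2-TZVP//B3LYP-D3(BJ)/def2-SVP in the gas phase. For the height of the climb, the blind forecast of 38.0 kcal/mol for the barrier in electronic energy above the minimum at the reactant end of the path at ωB97M-V/def2-TZVP//B3LYP-D3(BJ)/def2-SVP in the gas phase came out 19.1 kcal/mol too low.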